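Start with what is drawn. In the reactant `C=[C:4]([CH:7]=O)/[C:2](N)=[CH:9]/C`, C4 carries a terminal methylene group and the formyl carbon C7, and it is joined to C2. C2 bears the amino group and is drawn with a double bond to C9, which carries a methyl group. In the product `C=[C:4]=[C:2](N)[CH:9](C)[CH:7]=O`, the formyl group sits on C9 beside the methyl group, and C4 stands in the middle of an allene.

Which bonds have to change? C7-C9 forms and C4-C7 breaks. C2-C4 rises to a double bond. C2-C9 drops to a single bond. The four reacting atoms C4, C2, C9 and C7 make up a ring of four atoms at the transition state, so the formyl group moves from one end of a three-carbon unit to the other.

What would one expect from these structures alone? The forecaster reasoned that the amino group on C2 makes C9 a nucleophilic carbon, and it reasoned that C7 is electrophilic next to its oxygen. It therefore expected C9 to reach for C7 at the outset, with the old link from C4 to the formyl carbon expected to give way only once the new one was largely built. The forecaster pictured a charge-separated stretch beyond the saddle point, so that the path would run in two stages through one transition state. The forecaster judged the product to be the less stable side and thought the bond breaking would be the costly closing part, so the transition state should be late. The forecaster argued that the polar assistance should keep the barrier below that of a forbidden shift of a plain alkyl group.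

Two conventions are needed for the walk along the path. On the energies, barriers are counted from the minimum at the reactant end of the path; unless something else is named they are given in electronic energy, in the gas phase, at B3LYP-D3(BJ)/def2-SVP. On the bonds, the bond orders are of Wiberg's kind, in the IAO basis and the charges are IAO charges.

Where do the formyl carbon and its two partners stand at the start of the stretch? The calculation gives this much: 1% into the stretch of the path in which the bonds change, the electronic energy at B3LYP-D3(BJ)/def2-SVP in the gas phase stands at 21.5 kcal/mol above the minimum at the reactant end of the path; C7-C9 is 2.76 Å long (bond order 0.04), C4-C7 is 1.51 Å long (0.97).

The next thing to look at is the place where the energy tops out, and the distances from C7 to C9 and to C4 there. According to the calculation, 66% into that stretch the energy stands at 58.6 kcal/mol; C7-C9 is 1.77 Å long (bond order 0.64), C4-C7 is 1.81 Å long (0.58).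

How high is the top? Along this path the calculation gives a barrier of 58.6 kcal/mol in electronic energy above the minimum at the reactant end of the path at B3LYP-D3(BJ)/def2-SVP in the gas phase. On the same geometries the second level gives a barrier of 56.3 kcal/mol in electronic energy above the minimum at the reactant end of the path at ωB97M-V/def2-TZVP//B3LYP-D3(BJ)/def2-SVP in the gas phase. On the height, the blind forecast of 32.0 kcal/mol for the barrier in electronic energy above the minimum at the reactant end of the path at B3LYP-D3(BJ)/def2-SVP in the gas phase came out 26.6 kcal/mol too low.

Where does the transition state lie? On its position, the blind forecast that the transition state would be late does not hold: judged by how far the bond changes have come, the transition state is central.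

Does the path have parts? On its shape, the forecast that the path would run in two stages does not hold: along the path the bonds change in one stage.

Which of the two sigma bonds moves ahead of the other? On the sequence, the forecast that C7-C9 would change before C4-C7 along the path has the numbers leaning for it: they put C7-C9 ahead, though not by enough on every measure for a firm call.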